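`[H]/[O+:2]=[C-:7]/[CH:8](C)/[C:1](N)=C(\C)O`

Two bonds have to be dealt with here, C7-C1 to be made and C1-C8 to be broken, and you read both off the reaction as drawn: `[H]/[O+:2]=[C-:7]/[CH:8](C)/[C:1](N)=C(\C)O>>C/C(O)=[C:1](N)\[C:7]([OH:2])=[CH:8]/C`. The bonds that change in this step: a carbon-carbon bond forms, a carbon-carbon bond breaks, a carbon-carbon single bond becomes a double bond and a carbon-oxygen double bond becomes a single bond; the members of its class, steps that start from one molecule, drawn from a public data set and recomputed here, share this pattern. The sorting looks at the changing bonds and at which of them share an atom, at nothing beyond in the molecule; the members hold up to 10 non-hydrogen atoms.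

What is the reactant? It is one open-chain molecule whose end atom is C7: drawn with a formal negative charge, it carries C8 and a double bond to O2, and O2 carries a hydrogen and a formal positive charge. What stands on C8? You find a methyl group, a hydrogen and C1. C1 bears an amino group and a double bond to a further carbon, which holds a methyl group and a hydroxyl group. Which atom changes its neighbour? It is C1, which takes its amino group and its double bond from C8 to C7. At the saddle point C1, C7 and C8 form a ring of three atoms, and O2 lies outside it. What is new in the product? C7-C8 rises to a double bond and C7-O2 drops to a single bond, so C7 now bears a hydroxyl group, and the formal charges are gone. The new C7-C1 bond links the double bond at C7 to the double bond at C1.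

The geometries come from B3LYP-D3(BJ)/def2-SVP; the barriers, electronic energies in the gas phase, count from the minimum at the reactant end of the path. At B3LYP/def2-SVP this step's barrier is 20.8 kcal/mol, at B3LYP-D3(BJ)/def2-SVP 21.1 kcal/mol: a move by +0.3 kcal/mol. Its class, 62 steps computed alike, has a median of +0.1 kcal/mol for that change, with eight of ten from -0.1 kcal/mol to +0.5 kcal/mol: this step lies inside that span. In the median the class hardly moves, by +0.1 kcal/mol: what matters is the allowance; what carries over to a next step computed alike is the barrier at B3LYP/def2-SVP plus the class's median, with an allowance of 0.4 kcal/mol, as an estimate of the barrier at B3LYP-D3(BJ)/def2-SVP: eight of ten or more of the counted steps lay inside. Left as it stands, this step's 20.8 kcal/mol at B3LYP/def2-SVP lies 0.3 kcal/mol from its barrier at B3LYP-D3(BJ)/def2-SVP; adding the median gives 20.9 kcal/mol and leaves 0.2 kcal/mol: within the allowance. This step is one of the 62 steps counted.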